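Start with what hangs on the ring. The ketone `COc1ccccc1[C:4]1=[CH:1][CH2:6][C:3](=[O:8])[CH2:7]1` has a five-membered ring of carbons: C4, C1, C6, C3 and C7. C3 is the carbonyl carbon, double-bonded to O8, and it carries no hydrogen. Its two ring neighbours, C6 and C7, are plain methylene groups. C4 and C1 are the two carbons of the ring alkene. C1 bears one hydrogen, and C4 bears a benzene ring with a methoxy group in the ortho position, on the carbon right next to the one attached to C4. C7 is bonded to C4 and C6 is bonded to C1, so each methylene links the carbonyl carbon to one end of the alkene. The step as drawn is `COc1ccccc1[C:4]1=[CH:1][CH2:6][C:3](=[O:8])[CH2:7]1>>COc1ccccc1[C:4]([CH:1]=[CH2:6])=[CH2:7].[C-:3]#[O+:8]`. As drawn, from left to right, this step is a cheletropic loss of carbon monoxide from a cyclic ketone to a diene. Two bonds break, C6-C3 and C7-C3, and these are the two ring bonds at the carbonyl carbon. C3 and O8 come away as a unit of two atoms, and the five-membered ring is open. C3-O8 is a double bond in the ketone and is drawn as a triple bond in the carbon monoxide, with a formal negative charge on C3 and a formal positive charge on O8. In the carbon chain that remains, C6-C1 rises to a double bond and C4-C7 rises to a double bond, while C1-C4 drops to a single bond. The organic product is `[CH2:6]=[CH:1][C:4](=[CH2:7])c1ccccc1OC`, a diene with a methylene group at each end, C6 and C7. Gas phase, electronic energies, barriers from the reactant at its lowest located minimum; the geometries come from B3LYP-D3(BJ)/def2-SVP. The barrier of this step: 54.3 kcal/mol at M06-2X/def2-TZVP; 56.2 kcal/mol at ωB97M-V/def2-TZVP; the move, +1.9 kcal/mol. Among the 378 steps of its class computed alike the median move is +2.4 kcal/mol; between +2.0 kcal/mol and +2.7 kcal/mol lie eight of ten: this step lies under the lower end of that span. A next step of this class computed alike: its barrier at M06-2X/def2-TZVP plus the class's median, give or take 0.4 kcal/mol, is what to expect at ωB97M-V/def2-TZVP: it held in eight of ten or more of these steps. This step's own sum, 56.7 kcal/mol, misses its barrier at ωB97M-V/def2-TZVP by 0.5 kcal/mol: more than the allowance.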